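The bond to be broken in the reaction `O=[C:4]1[CH:3]=[C:9](c2ccccc2F)[C@H:5]1F>>O=[C:4]=[CH:3]/[C:9](c1ccccc1F)=[CH:5]/F` is C4-C5. The step drawn here, read from left to right, is an electrocyclic ring opening of a cyclobutenone to a vinylketene. The reactant is a ketone built on a four-membered carbon ring that holds one carbon-carbon double bond. Its carbonyl carbon is C4, which carries the oxygen and is bonded to C3 and C5. C3 bears one hydrogen and is joined by the ring double bond to C9. C9 carries an ortho-fluorophenyl group and is bonded to C5. C5 bears one hydrogen and one fluorine and is a stereocentre, drawn with a defined configuration. The product is a ketene on an open chain of four carbons, in the sequence C4, C3, C9, C5. No bond arises between atoms that were apart in the reactant. C4-C3 rises to a double bond, which gives C4 two double bonds, one to oxygen and one to C3. C9-C5 rises to a double bond, and C3-C9 drops to a single bond. C5 is now an alkene carbon and no longer a stereocentre, and the double bond at C5 is drawn with a defined geometry, with the fluorine at one end and the aryl group at the other. The two levels differ in how the energy is computed, not in the structures: the geometries are those of B3LYP-D3(BJ)/def2-SVP; by reaction energy is meant the difference between the reactant and the product, each at its lowest located minimum; the comparison is of electronic energies in the gas phase. For this step the calculation gives a reaction energy of 1.7 kcal/mol at B3LYP-D3(BJ)/def2-SVP and of 3.7 kcal/mol at ωB97M-V/def2-TZVP: the reaction energy shifts by +2.0 kcal/mol. Over 919 counted steps of this class, the shift has a median of +2.6 kcal/mol, eight of ten from +1.2 kcal/mol to +4.1 kcal/mol; this step, one of those counted, lies inside that span. For a further step in this class, its reaction energy at B3LYP-D3(BJ)/def2-SVP plus 2.6 kcal/mol stands for the one at ωB97M-V/def2-TZVP, give or take 1.5 kcal/mol (how far that span reaches from its median); the margin tells how well the one level can stand in for the other in this class, not how accurate either is. For this step the rule yields 1.7 kcal/mol plus 2.6 kcal/mol, that is 4.3 kcal/mol; the calculation at ωB97M-V/def2-TZVP has 3.7 kcal/mol, a gap of 0.6 kcal/mol, inside the margin.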